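`Fc1cc(F)cc(/[CH:9]=[CH:8]/[CH2:7][B:6](Cl)Cl)c1>>Fc1cc(F)cc([C@H:9]([CH:8]=[CH2:7])[B:6](Cl)Cl)c1`

`C[Si](C)(C)/[CH:9]=[CH:8]/[CH2:7][B:6](Cl)Cl>>C[Si](C)(C)[C@H:9]([CH:8]=[CH2:7])[B:6](Cl)Cl`

As drawn, from left to right, either reaction is a 1,3-borotropic shift of an allylboron compound.

What stays the same is the reacting core. In the 3,5-difluorophenyl member and in the trimethylsilyl member alike, an allyl chain of three carbons runs C7, C8, C9, and a boron atom, B6, sits on the end carbon C7 and carries two chlorines. C7 is a methylene carbon, and C8 and C9 are joined by a double bond, with one hydrogen on each. The boron changes ends of the chain in both reactions: B6-C9 forms and B6-C7 breaks. C8-C9 drops to a single bond, and C7-C8 rises to a double bond.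

One group differs, and it sits on C9, the atom where the new bond to boron forms. In the 3,5-difluorophenyl member, C9 carries a benzene ring through one ring carbon, with fluorines on the two ring carbons meta to that attachment. In the trimethylsilyl member, C9 carries a silicon atom bearing three methyl groups. Each product is again an allylboron compound: C7 is now a methylene end of a vinyl group, and C9 is a stereocentre as drawn, bearing hydrogen, boron, C8 and the varied group.

At 1.0 kcal/mol or less a gap counts as too close to call; the two barriers have one kind of zero: the reactant at its lowest located minimum; the barriers are told in electronic energy, all of them at B3LYP-D3(BJ)/def2-SVP; the geometries come from the gas phase for both media.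

The 3,5-difluorophenyl member comes to a barrier of 26.2 kcal/mol in the gas phase, the trimethylsilyl member to one of 21.2 kcal/mol; the trimethylsilyl member's is the lower by 5.0 kcal/mol.

The 3,5-difluorophenyl member's barrier stands at 23.3 kcal/mol and the trimethylsilyl member's at 18.4 kcal/mol in a conductor-like polarizable continuum model of acetonitrile: the two lie 4.9 kcal/mol apart, and the trimethylsilyl member has the lower barrier.

The barriers move by -2.9 kcal/mol for the 3,5-difluorophenyl member and by -2.8 kcal/mol for the trimethylsilyl member between the gas phase and the conductor-like model of acetonitrile; the gap between the two, counted as the trimethylsilyl member's barrier less the 3,5-difluorophenyl member's, changes from -5.0 kcal/mol to -4.9 kcal/mol, by 0.1 kcal/mol.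

With 90 pairs of 91 reactions of this class counted, the sizes of the moves have these medians: 0.5 kcal/mol for a barrier, 0.2 kcal/mol for a gap; for eight of ten gaps the move is 0.4 kcal/mol or less; 56 of the pairs have a gap that is called in the gas phase: in the conductor-like model of acetonitrile the order is kept in 54 of these, turned round in none and too close to call in 2; this pair is among those counted.

Where a further pair of the class comes in, what the gap is in the gas phase serves as the estimate in the conductor-like model of acetonitrile, and 0.4 kcal/mol is what eight of ten keep within; a barrier by itself moves by 0.5 kcal/mol in the median, at least twice as far as a gap (0.2 kcal/mol); the 0.4 kcal/mol comes from the spread of the gaps' moves and holds nothing of the error of the continuum model.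

This pair's own move of the gap, 0.1 kcal/mol, lies within the 0.4 kcal/mol of eight in ten; the pair's order holds: the trimethylsilyl member has the lower barrier in the gas phase and in the conductor-like model of acetonitrile.

How often such an estimate holds was counted on some computed cases of the class; for further cases it may hold less often.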